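The path begins at its reactant end, before any bond has started to change. The step it follows is drawn as `CC(C)[C@@H:9]1[C:6](C)=[CH:8][C:1]1=O>>CC(C)/[CH:9]=[C:6](\C)[CH:8]=[C:1]=O`. The step drawn here, read from left to right, is an electrocyclic ring opening of a cyclobutenone to a vinylketene.

At that end the molecule is a four-membered ring of four carbons, which run in the order C1, C8, C6, C9 around the ring. C1 is the carbonyl carbon: it carries an oxygen outside the ring by a double bond and is joined by single bonds to C8 and to C9. C8 carries one hydrogen and is joined to C6 by the double bond of the ring. C6 carries a methyl group. C9 carries one hydrogen and an isopropyl group, and its two single bonds within the ring go to C6 and to C1. C9 is also the one stereocentre of the drawing.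

The drawn product has no ring. Its four carbons form an open chain from C9 through C6 and C8 to C1, and the oxygen stays on C1. Four bonds change between the two drawings. C1-C9 breaks. No bond forms between atoms that were apart; the other three changes are changes of order between atoms that stay bonded. C1-C8 rises to a double bond, and C1 then has two double bonds, one to C8 and one to oxygen. C6-C9 rises to a double bond. C8-C6 drops to a single bond.

Of the two atoms of the breaking bond, C1 bears the oxygen, and C9 bears the isopropyl group and a hydrogen. Next to C9 stands C6 with its methyl group. Next to C1 stands C8, which has a hydrogen and no carbon substituent. The methyl and isopropyl groups keep their places on C6 and C9 on both sides of the arrow. The drawn product fixes the geometry of the new double bond: the isopropyl group on C9 and the methyl group on C6 stand on the same side of it. The stereocentre at C9 is gone in that drawing.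

Energies are electronic, at B3LYP-D3(BJ)/def2-SVP in the gas phase, counted from the minimum at the reactant end of the path; how far a bond has come means the share made of its change in Wiberg bond order between the path's two ends. The barrier comes to 26.3 kcal/mol, the reaction energy to +1.7 kcal/mol. At the saddle point C1-C9 measures 2.11 Å (bond order 0.42). The breaking bond has come 57% of its way at the saddle point; the 632 steps of its class computed alike show a median of 59%, eight of ten between 56% and 63%: this step lies at the lower edge of that span, within a point of its end. Cut in two at their median reaction energy, -1.5 kcal/mol, these steps part so: the half with the lower reaction energies has its saddle points at a median of 58%, the other half at 60%: in this class the bonds have come less far at the saddle points of the steps with the lower reaction energies; this step is of the half with the higher reaction energies. Its class beside two others computed alike, in the order of their median reaction energies; each gives that median and the median of how far the bonds have come at the saddle points: 158 steps of the kind a 1,3-dipolar cycloaddition of an azimine to an alkyne: -51.5 kcal/mol, 30%; 97 steps of the kind a transfer of two hydrogens from an amine borane to a carbonyl group: -15.3 kcal/mol, 38%; this step's own class, 632 steps: -1.5 kcal/mol, 59%. Eight of ten or more of the steps of this step's class keep within 4 points of its median; allow for as much on a next step of the class; less far the lower that next step's reaction energy.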